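`C=C/[CH:3]=[N+:9](/C)[O-:8].C/[CH:1]=[CH:4]/C>>C=C[C@@H:3]1[N:9](C)[O:8][C@H:4](C)[C@H:1]1C`

`C=C/[CH:3]=[N+:9](/C)[O-:8].C/[CH:1]=[CH:4]/C(F)(F)F>>C=C[C@H:3]1[N:9](C)[O:8][C@@H:4](C(F)(F)F)[C@@H:1]1C`

As drawn, from left to right, either reaction is a 1,3-dipolar cycloaddition of a nitrone to an alkene.

The nitrone is the same in the methyl member and in the trifluoromethyl member: C3 carries a vinyl group and a hydrogen and is double-bonded to N9, and N9 carries a methyl group and O8. N9 has the formal plus charge and O8 the formal minus charge. The partner in each case is an open-chain alkene with C1 double-bonded to C4, and C1 carries a methyl group in both. What happens at the bonds is the same too. Two bonds form, C3-C1 and O8-C4. C3-N9 drops to a single bond and C1-C4 drops to a single bond, and nothing leaves the molecule. The one change sits on C4: the methyl member has a methyl group there, the trifluoromethyl member a trifluoromethyl group. C4 is the alkene carbon that takes the new bond to O8, so the changed group stands directly on an atom that gains a bond. Each product is a saturated five-membered ring running O8, N9, C3, C1, C4, with no formal charges left. The vinyl group stays on C3, the methyl groups stay on N9 and C1, and the varied group stays on C4, now next to the ring oxygen.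

Which barrier is the lower is said only for gaps over 1.0 kcal/mol; a barrier means, for both members, the height above the separated molecules; the barriers are given in electronic energy, all of them at B3LYP-D3(BJ)/def2-SVP; one set of geometries, from the gas phase, serves both media. The methyl member comes to a barrier of 13.2 kcal/mol in the gas phase, the trifluoromethyl member to one of 12.1 kcal/mol: the trifluoromethyl member has the lower barrier, by 1.1 kcal/mol. In a conductor-like polarizable continuum model of acetonitrile, the methyl member has a barrier of 16.4 kcal/mol and the trifluoromethyl member one of 14.7 kcal/mol; the gap is 1.7 kcal/mol, and the lower barrier is the trifluoromethyl member's. Between the gas phase and the conductor-like model of acetonitrile the two barriers move by +3.2 kcal/mol (the methyl member) and +2.6 kcal/mol (the trifluoromethyl member); the gap, the trifluoromethyl member's barrier less the methyl member's, goes from -1.1 kcal/mol to -1.7 kcal/mol: a move of 0.6 kcal/mol. Across 348 counted pairs of 443 reactions in this class, 3.1 kcal/mol is the median size of a barrier's move and 0.5 kcal/mol that of a gap's; eight of ten gaps move by 1.0 kcal/mol or less; taken over the 252 pairs whose gap is called in the gas phase: the same order in the conductor-like model of acetonitrile in 222, the other order in 2, too close to call in 28; this pair is one of those counted. Should a further pair of this class come up, carry the gap over from the gas phase to the conductor-like model of acetonitrile unchanged and allow 1.0 kcal/mol, which covers eight cases of ten; against a gap's 0.5 kcal/mol, a barrier's own median move is 3.1 kcal/mol: twice as much or more; none of these numbers says how accurate the continuum model is. This pair's own move of the gap, 0.6 kcal/mol, lies within the 1.0 kcal/mol that covers eight cases of ten; the trifluoromethyl member has the lower barrier in the gas phase and in the conductor-like model of acetonitrile alike: the order holds.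

How often such an estimate holds was counted on some computed cases of the class; for further cases it may hold less often.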